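The bonds to be made and broken are read from the reaction as drawn: `N#Cc1cccc([C:7]#[N+:4][N-:8][C:9](c2ccccc2)=[O:2])c1>>N#Cc1cccc(-[c:7]2[n:4][n:8][c:9](-c3ccccc3)[o:2]2)c1`. As drawn, from left to right, this step is a ring closure of an N-acyl nitrile imine to a 1,3,4-oxadiazole. One bond has to be made, C7-O2. Nothing in the drawn chain comes apart: three bonds present in the reactant, C7-N4, N8-C9 and C9-O2, stay in place and change their order. The reactant is a neutral molecule that carries two formal charges, the positive one on N4 and the negative one on N8. C7 is joined to N4 by a triple bond and has one other neighbour, a benzene ring with a cyano group meta to C7. N4 is linked to N8, and N8 is singly bonded to C9. C9 is a carbonyl carbon: it holds O2 by a double bond and carries an unsubstituted phenyl ring. None of these five atoms bears a hydrogen. They form an open chain whose ends, C7 and O2, are unconnected in the reactant, and O2 has C9 as its only neighbour. In the product, the new C7-O2 bond closes a five-membered ring of C7, N4, N8, C9 and O2, and the formal charges are gone. C7 now bears O2, N4 and its aryl ring, and O2 stands between two carbons. C7-N4 is no longer a triple bond, N8-C9 gains double-bond character, and C9-O2 drops to a single bond. Both aryl rings and the cyano group stand unchanged on either side of the arrow.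

Counted from the reactant at its lowest located minimum: electronic energies, gas phase, geometries from B3LYP-D3(BJ)/def2-SVP throughout. At B3LYP-D3(BJ)/def2-SVP this step's barrier is 6.3 kcal/mol, at B3LYP-D3(BJ)/def2-TZVP 6.2 kcal/mol: a move by -0.1 kcal/mol. Eight of ten of the 97 steps of its class computed alike show a move between -0.9 kcal/mol and -0.1 kcal/mol, with a median of -0.2 kcal/mol: this step lies at the upper edge of that span. Between B3LYP-D3(BJ)/def2-SVP and B3LYP-D3(BJ)/def2-TZVP the class's median move is small, -0.2 kcal/mol: on a next step of this class computed alike it is the allowance that counts: 0.7 kcal/mol around the barrier at B3LYP-D3(BJ)/def2-SVP with the median added, as in eight of ten or more of these steps. This step's own sum, 6.1 kcal/mol, misses its barrier at B3LYP-D3(BJ)/def2-TZVP by 0.1 kcal/mol: within the allowance; with nothing added the two barriers lie 0.1 kcal/mol apart; this step is itself among the 97 steps counted.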